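Which bonds have to be made and broken in `C[Si](C)(C)C[C:9]1=[C:6](Cl)[C:7](=[O:1])[C:3](=[O:5])[N:8]1C>>C[Si](C)(C)C/[C:9](=[N:8]\C)[C:6](Cl)=[C:7]=[O:1].[C-:3]#[O+:5]`? Read the two sides against each other and you find two bonds that break, N8-C3 and C3-C7, and none that forms between atoms that were apart. As drawn, from left to right, this step is a loss of carbon monoxide from a pyrrole-2,3-dione to an imidoylketene.

Take the reactant atom by atom. What does the ring contain? It has five atoms: N8, C3, C7, C6 and C9. N8 carries a methyl group and is bonded to C3 and C9 in the ring. C3 bears O5 as a carbonyl oxygen, and C7, directly bonded to C3, bears O1 in the same way, so the ring holds two neighbouring carbonyl carbons. C6 and C9 are joined by the one carbon-carbon double bond of the ring. C6 carries a chlorine atom. C9 carries a methylene group, and that methylene group carries a trimethylsilyl group.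

Now, what changes at each of these atoms? N8-C3 breaks and C3-C7 breaks, and the ring opens. C3 leaves with O5 as carbon monoxide, where C3-O5 rises to a triple bond. The rest is an open chain. In it, N8-C9 rises to a double bond, and N8 now bears the methyl group and C9 alone. C6-C9 drops to a single bond. C7-C6 rises to a double bond, and C7 now has two double bonds, one to C6 and one to O1, the second drawn double on both sides. The chlorine atom stays on C6, and the silylmethyl chain stays on C9.

Both barriers are electronic energies in the gas phase, counted from the reactant at its lowest located minimum, on geometries from B3LYP-D3(BJ)/def2-SVP. Between B3LYP-D3(BJ)/def2-SVP and B3LYP-D3(BJ)/def2-TZVP this step's barrier moves by -4.1 kcal/mol: from 51.7 kcal/mol to 47.6 kcal/mol. Over 176 steps of the class, computed alike, that change has a median of -5.0 kcal/mol; its middle eight tenths run from -5.6 kcal/mol to -4.4 kcal/mol: this step lies over the upper end of that span. What to allow for on a next step of this class computed alike: 0.6 kcal/mol around the barrier at B3LYP-D3(BJ)/def2-SVP with the class's median added, as in eight of ten or more of these steps. On this step itself 51.7 kcal/mol with the median added gives 46.7 kcal/mol, 0.9 kcal/mol from the 47.6 kcal/mol at B3LYP-D3(BJ)/def2-TZVP: outside that allowance; with nothing added the two barriers lie 4.1 kcal/mol apart; this step is one of the 176 steps counted.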